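`CC(=O)/[CH:9]=[CH:5]\[CH:3]=[CH:4]/[CH:7]=[CH2:1]>>CC(=O)[C@H:9]1[CH2:1][CH:7]=[CH:4][CH:3]=[CH:5]1`

`C[Si](C)(C)/[CH:9]=[CH:5]\[CH:3]=[CH:4]/[CH:7]=[CH2:1]>>C[Si](C)(C)[C@@H:9]1[CH2:1][CH:7]=[CH:4][CH:3]=[CH:5]1`

Each of the two reactions drawn here, read from left to right, is a 6 pi electrocyclic ring closure.

The single change between the two structures is the group on C9: an acetyl group in the acetyl member, a trimethylsilyl group in the trimethylsilyl member. Apart from that group, both molecules share one open-chain conjugated triene of six carbons, running C1, C7, C4, C3, C5, C9. C1 is an unsubstituted methylene end, and C9 is the opposite end of the chain. The acetyl group is joined to C9 through its carbonyl carbon, the trimethylsilyl group through its silicon, which carries three methyl groups. In both reactions the two ends of the chain join: C1-C9 forms, and the drawing shows no bond breaking. Along the chain, C1-C7 drops to a single bond, C7-C4 rises to a double bond, C4-C3 drops to a single bond, C3-C5 rises to a double bond, and C5-C9 drops to a single bond. The changed group thus sits directly on an atom that gains a bond. Each product is a substituted cyclohexadiene, a six-membered carbon ring with two double bonds. In that ring C9 bears one hydrogen and the group, which stays outside the ring, and C1 is a ring methylene.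

One set of geometries, from B3LYP-D3(BJ)/def2-SVP, serves both levels; which barrier is the lower is said only for gaps over 1.0 kcal/mol; the numbers compared are electronic energies in the gas phase; a barrier means, for both members, the height above the reactant at its lowest located minimum.

The acetyl member's barrier stands at 29.9 kcal/mol and the trimethylsilyl member's at 27.9 kcal/mol at B3LYP-D3(BJ)/def2-SVP: the trimethylsilyl member has the lower one, by 2.0 kcal/mol.

The barriers at ωB97M-V/def2-TZVP are 30.1 kcal/mol for the acetyl member and 29.5 kcal/mol for the trimethylsilyl member; the gap, 0.6 kcal/mol, is too close to call.

From B3LYP-D3(BJ)/def2-SVP to ωB97M-V/def2-TZVP the acetyl member's barrier moves by +0.2 kcal/mol and the trimethylsilyl member's by +1.6 kcal/mol; the gap between the two, counted as the trimethylsilyl member's barrier less the acetyl member's, changes from -2.0 kcal/mol to -0.6 kcal/mol, by 1.4 kcal/mol.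

For the 108 pairs counted in this class, which 88 reactions make up, a single barrier moves by a median of 2.4 kcal/mol, the gap of a pair by a median of 0.7 kcal/mol, signs left aside; eight of ten gaps keep within 1.4 kcal/mol; counted over the 74 pairs whose gap is called at B3LYP-D3(BJ)/def2-SVP: the same order at ωB97M-V/def2-TZVP in 47, the other order in none, too close to call in 27; the count holds this pair too.

Turning to a further pair of the class, the estimate of the gap at ωB97M-V/def2-TZVP is the gap at B3LYP-D3(BJ)/def2-SVP, to within 1.4 kcal/mol in eight cases of ten; a single barrier is another matter: its median move, 2.4 kcal/mol, is at least twice the gap's, 0.7 kcal/mol; none of these numbers says how accurate either level is.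

With 1.4 kcal/mol, the move of this pair's gap lies within the 1.4 kcal/mol that eight of ten keep; and the order that is called at B3LYP-D3(BJ)/def2-SVP cannot be called at ωB97M-V/def2-TZVP.

How often such an estimate holds was counted on some computed cases of the class; for further cases it may hold less often.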